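I begin with what the forecaster could see. It saw the structures, the bonds that change, the level, the medium and the question. It saw no computed number. The step it saw is this: `CO[C:5]1=[C:1](OC(C)=O)[CH2:7][C:4](=O)[O:6][CH2:9]1>>CO[C:5]([C:1](OC(C)=O)=[CH2:7])=[CH2:9].O=[C:4]=[O:6]`.

As drawn, from left to right, this step is a retro-hetero-Diels-Alder loss of carbon dioxide from a 3,6-dihydro-2-pyranone to a diene.

I read the drawing now. The ring as drawn has six atoms. C5 and C1 carry the ring double bond, with the methoxy group on C5 and the acetoxy group on C1. C7 is the methylene between C1 and the carbonyl carbon C4. O6 is the ring oxygen on C4, and C9 is the methylene between O6 and C5. Two bonds break: C7-C4 and C9-O6. C7-C1 rises to a double bond. C5-C9 rises to a double bond. C1-C5 drops to a single bond. O6-C4 rises to a double bond, and C4 leaves with its two oxygens as carbon dioxide. The methoxy and acetoxy groups stay where they are.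

Now the forecaster's reasoning. The forecaster reasoned that the two sigma bonds would be strong. It reasoned that the new pi bonds would form only as the ring opened. It thought the step would be costly for those reasons, and it expected the methoxy and acetoxy groups to lower the barrier a little. The forecaster judged that the ester carbon-oxygen bond would polarize readily. It thought of C7-C4 as a plain carbon-carbon single bond. It guessed a barrier and a length for each breaking bond. It expected both bonds to be partly broken at the saddle point, with neither gone. It concluded that the saddle point would sit midway between the two ends, and it called that position central.

I turn to the calculation. The energies come next. The level is M06-2X/def2-TZVP//B3LYP-D3(BJ)/def2-SVP in the gas phase and the energies are given in free energy (harmonic, 1 M), unless something else is named; a barrier is counted from the reactant at its lowest located minimum. The whole step comes out at a reaction energy of -14.0 kcal/mol in free energy (harmonic, 1 M) between the separate, relaxed molecules of the two sides at M06-2X/def2-TZVP//B3LYP-D3(BJ)/def2-SVP in the gas phase. Now the climb itself. Keeping the structures of the saddle point and of the minima on both sides as B3LYP-D3(BJ)/def2-SVP gave them, the barrier in free energy (harmonic, 1 M) above the reactant at its lowest located minimum in the gas phase is 37.8 kcal/mol at B3LYP-D3(BJ)/def2-SVP, 38.4 kcal/mol at B3LYP/6-31G(d), 35.6 kcal/mol at B3LYP-D3(BJ)/def2-TZVP, 43.7 kcal/mol at ωB97M-V/def2-TZVP and 45.5 kcal/mol at M06-2X/def2-TZVP. The blind forecast of 38.0 kcal/mol for the barrier in free energy (harmonic, 1 M) above the reactant at its lowest located minimum at M06-2X/def2-TZVP//B3LYP-D3(BJ)/def2-SVP in the gas phase came out 7.5 kcal/mol too low.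

I go on to the shape of the path. The path runs in one stage. The calculation finds a single imaginary frequency of 521i cm-1. Of the stretching of the two breaking bonds in the imaginary mode, C7-C4 makes up 48%.

Now the carbon-carbon bond that breaks. It opens from a C7-C4 distance of 1.52 Å at the reactant end of the path to a C7-C4 distance of 1.73 Å at the transition state. The forecast of 2.20 Å for C7-C4 came out 0.47 Å too long. The carbon-oxygen bond is my next stop. The optimised structure takes it from a C9-O6 distance of 1.42 Å at the reactant end of the path to a C9-O6 distance of 2.15 Å at the transition state. The forecast of 2.10 Å for C9-O6 came out 0.05 Å too short, which counts as a hit.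

I want bond orders now. Charges are IAO charges and bond orders are Wiberg bond orders in the IAO basis, at B3LYP-D3(BJ)/def2-SVP. I compare the breaking pair: the bond order of C7-C4 at the transition state, 0.67, is larger than that of C9-O6, 0.31. On the new double bonds the calculation has a C7-C1 bond order of 1.22 at the transition state, a C5-C9 bond order of 1.43 and an O6-C4 bond order of 1.48. The old ring double bond stands at a C1-C5 bond order of 1.31.

I check the charges on the two atoms of the carbon-oxygen bond. The ring oxygen carries a charge of -0.33 e on O6 at the reactant end of the path, and then a charge of -0.44 e on O6 at the transition state. Its neighbour carries a charge of -0.06 e on C9 at the reactant end of the path, and then a charge of -0.15 e on C9 at the transition state.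

How far has each breaking bond come? C7-C4 has covered 31% of the way to its product bond order. C9-O6 has covered 68% of the way to its product bond order. At the transition state, C9-O6 is further along than C7-C4. The pair has a synchronicity of 0.62 at the transition state. On average the two breaking bonds stand at 49% of their change in bond order at the transition state. The blind forecast that the transition state would be central holds: the saddle point is central.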